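The forecaster could see the drawing of the step, the bonds that change, the level and the medium. It could see no number of the calculation. The drawing is this: `CC(C)(C(F)(F)F)[C:3]#[CH:5].Cl[B:4](Cl)[Cl:8]>>CC(C)(C(F)(F)F)/[C:3](=[CH:5]/[Cl:8])[B:4](Cl)Cl`.

The step drawn here, read from left to right, is a haloboration of an alkyne, boron and the halogen adding to one side over four centres.

Partner A is `[CH:5]#[C:3]C(C)(C)C(F)(F)F`, which bears C3 and C5, and partner B is `Cl[B:4](Cl)[Cl:8]`, which bears B4 and Cl8.

What do the structures themselves show? C3 is the internal alkyne carbon. It carries a quaternary carbon with two methyl groups and the trifluoromethyl group. C5 is the terminal alkyne carbon and carries one hydrogen. As drawn, C3-B4 forms, C5-Cl8 forms and B4-Cl8 breaks, so two bonds form and one breaks. The triple bond between C3 and C5 is drawn double in the product, and boron keeps its two other chlorines.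

How high should the barrier be? The forecaster reasoned that the trifluoromethyl group would make the alkyne a weaker donor toward boron. That should raise the barrier. It argued that partner B would be a very strong Lewis acid. It reasoned that a start from a complex would put boron already near the triple bond. The forecaster concluded that these two pulls would fix the size of the barrier, and it guessed a value from them.

What should the transition state look like? The forecaster expected the boron-carbon bond to be the most developed of the three. It expected the boron-chlorine bond to be stretched noticeably but still present. The forecaster reasoned that chlorine transfer would trail the attack of boron. The carbon-chlorine bond should then still be long. The forecaster concluded that this mix would make the transition state central.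

The energy comes next. What follows is electronic energy at ωB97M-V/def2-TZVP on geometries from B3LYP-D3(BJ)/def2-SVP in the gas phase wherever nothing else is named, with each barrier counted from the complex of the two partners.

What does the climb cost each partner? The breakdown begins from the separated molecules: the 17.2 kcal/mol of electronic energy to distort partner A, the 28.8 kcal/mol of electronic energy to distort partner B and the electronic interaction energy of -32.9 kcal/mol between them add up to the barrier of 13.1 kcal/mol in electronic energy above the separated molecules at B3LYP-D3(BJ)/def2-SVP in the gas phase. Of the two partners, the electronic distortion energy of partner B at B3LYP-D3(BJ)/def2-SVP in the gas phase, 28.8 kcal/mol, is larger than that of partner A, 17.2 kcal/mol.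

How high is the barrier from the starting complex? In the calculation the climb comes out as a 22.1 kcal/mol barrier in electronic energy above the complex of the two partners at ωB97M-V/def2-TZVP//B3LYP-D3(BJ)/def2-SVP in the gas phase. The blind forecast of 14.0 kcal/mol for the barrier in electronic energy above the complex of the two partners at ωB97M-V/def2-TZVP//B3LYP-D3(BJ)/def2-SVP in the gas phase came out 8.1 kcal/mol too low.

Where does the path end in energy? Between its two minima the calculation finds a reaction energy of -10.2 kcal/mol in electronic energy between the minima at the two ends of the path at ωB97M-V/def2-TZVP//B3LYP-D3(BJ)/def2-SVP in the gas phase.

Now the geometry of the saddle point, one bond after the other. For the bond from boron to carbon, the optimised structure has C3-B4 at 1.74 Å at the transition state, and next comes C3-B4 at 1.57 Å at the product end of the path.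

The carbon-chlorine bond ends the path with C5-Cl8 at 1.75 Å, and its saddle point has C5-Cl8 at 2.50 Å at the transition state. The forecast of 2.45 Å for C5-Cl8 came out 0.05 Å too short, which counts as a hit.

The boron-chlorine bond starts from B4-Cl8 at 1.75 Å at the reactant end of the path and reaches B4-Cl8 at 1.91 Å at the transition state. The forecast of 2.05 Å for B4-Cl8 came out 0.14 Å too long, which counts as a hit.

How far has each bond come, and how has the charge moved? By bond order is meant the Wiberg bond order in the IAO basis, by charge the IAO charge, at B3LYP-D3(BJ)/def2-SVP.

The saddle point has a C3-B4 bond order of 0.62 at the transition state, a C5-Cl8 bond order of 0.19 and a B4-Cl8 bond order of 0.85. The bond between the two alkyne carbons shows a C3-C5 bond order of 2.20. Between the partners, partner A has given up 0.33 e of charge at the transition state, and partner B has taken up 0.33 e of charge at the transition state.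

Set against the whole change, C3-B4 stands at 64% of its change in bond order at the transition state, C5-Cl8 stands at 18% of its change in bond order, and B4-Cl8 stands at 31% of its change in bond order. The path has a single stage. The three forming and breaking bonds have made 38% of their change in bond order on average at the transition state. The blind forecast that the transition state would be central does not hold: the saddle point is early.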